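`C[C@@:6]1(c2c(F)c(F)c(F)c(F)c2F)[CH:4]=[CH:1][O:8]1`

The bonds at stake are O8-C6, O8-C1, C4-C6 and C1-C4, and the reaction as drawn is `C[C@@:6]1(c2c(F)c(F)c(F)c(F)c2F)[CH:4]=[CH:1][O:8]1>>C/[C:6](c1c(F)c(F)c(F)c(F)c1F)=[CH:4]/[CH:1]=[O:8]`. O8-C6 breaks. O8-C1 rises to a double bond, and so does C4-C6, while C1-C4 drops to a single bond. No bond forms between atoms that were apart. The reactant holds a four-membered ring of one oxygen and three carbons. C6 carries the methyl group and the pentafluorophenyl ring, and both stay on it.

The step drawn here, read from left to right, is a four-electron ring opening of a 2H-oxete.

What has to be known before anyone quotes a barrier for this step? Which kind of energy is meant, counted from where, and from which level of theory? How far does the number move when each of these choices is changed?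

The convention has to come before any value: what follows is electronic energy at ωB97M-V/def2-TZVP on geometries from B3LYP-D3(BJ)/def2-SVP in the gas phase wherever nothing else is named, with each barrier counted from the reactant at its lowest located minimum. On that footing the calculation finds a barrier in electronic energy above the reactant at its lowest located minimum at ωB97M-V/def2-TZVP//B3LYP-D3(BJ)/def2-SVP in the gas phase that comes to 28.4 kcal/mol.

Is that the barrier? It is one candidate among several, and the bare electronic figure leaves the vibrations out. With the zero-point term included, the step has a barrier in electronic energy with zero-point energy above the reactant at its lowest located minimum at ωB97M-V/def2-TZVP//B3LYP-D3(BJ)/def2-SVP in the gas phase that comes to 26.5 kcal/mol. Enthalpy brings a barrier in enthalpy above the reactant at its lowest located minimum at ωB97M-V/def2-TZVP//B3LYP-D3(BJ)/def2-SVP in the gas phase that comes to 26.6 kcal/mol.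

The free energy of activation is the free-energy difference between the saddle point and the reactant, the quantity that governs the rate of a step.

For this step the calculation has a barrier in free energy (harmonic, 1 atm) above the reactant at its lowest located minimum at ωB97M-V/def2-TZVP//B3LYP-D3(BJ)/def2-SVP in the gas phase that comes to 26.3 kcal/mol. A different treatment of the low modes brings a barrier in free energy (low modes after Grimme, 1 atm) above the reactant at its lowest located minimum at ωB97M-V/def2-TZVP//B3LYP-D3(BJ)/def2-SVP in the gas phase that comes to 26.2 kcal/mol. What about the standard state? The harmonic treatment then gives a barrier in free energy (harmonic, 1 M) above the reactant at its lowest located minimum at ωB97M-V/def2-TZVP//B3LYP-D3(BJ)/def2-SVP in the gas phase that comes to 26.3 kcal/mol. The treatment after Grimme gives a barrier in free energy (low modes after Grimme, 1 M) above the reactant at its lowest located minimum at ωB97M-V/def2-TZVP//B3LYP-D3(BJ)/def2-SVP in the gas phase that comes to 26.2 kcal/mol.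

The next thing to test is the electronic method itself, with the structures left alone. Keeping the structures of the saddle point and of the minima on both sides as B3LYP-D3(BJ)/def2-SVP gave them, the barrier in electronic energy above the reactant at its lowest located minimum in the gas phase is 23.9 kcal/mol at B3LYP-D3(BJ)/def2-SVP, 21.9 kcal/mol at B3LYP-D3(BJ)/def2-TZVP, 27.9 kcal/mol at PBE0-D3(BJ)/def2-SVP, 29.7 kcal/mol at ωB97X-D/def2-SVP and 28.4 kcal/mol at ωB97M-V/def2-TZVP.

How large is each departure from the level that supplied the geometries? With the basis changed, set against B3LYP-D3(BJ)/def2-SVP, B3LYP-D3(BJ)/def2-TZVP//B3LYP-D3(BJ)/def2-SVP lowers the barrier, counted from the reactant at its lowest located minimum, by 2.0 kcal/mol, both in electronic energy in the gas phase. With another functional, set against B3LYP-D3(BJ)/def2-SVP, PBE0-D3(BJ)/def2-SVP//B3LYP-D3(BJ)/def2-SVP raises the barrier, counted from the reactant at its lowest located minimum, by 4.0 kcal/mol, both in electronic energy in the gas phase. With yet another, set against B3LYP-D3(BJ)/def2-SVP, ωB97X-D/def2-SVP//B3LYP-D3(BJ)/def2-SVP raises the barrier, counted from the reactant at its lowest located minimum, by 5.8 kcal/mol, both in electronic energy in the gas phase.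

One question remains: where does the step lead?

The step has a -29.0 kcal/mol reaction energy in electronic energy between the minima at the two ends of the path at B3LYP-D3(BJ)/def2-SVP in the gas phase.

The step has a -23.8 kcal/mol reaction energy in electronic energy between the minima at the two ends of the path at ωB97M-V/def2-TZVP//B3LYP-D3(BJ)/def2-SVP in the gas phase.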